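Here is what I am given: `C1C[N+:8]([O-:4])=[CH:1]C1.C[C:7](C=O)=[CH2:2]>>C[C@@:7]1(C=O)[C@@H:1]2CCC[N:8]2[O:4][CH2:2]1`. As drawn, from left to right, this step is a 1,3-dipolar cycloaddition of a nitrone to an alkene. Partner A is `[O-:4][N+:8]1=[CH:1]CCC1`, which bears C1, O4 and N8, and partner B is `[CH2:2]=[C:7](C)C=O`, which bears C2 and C7.

The forecaster reasoned that C7 would be the awkward centre, since it would end up with four carbon neighbours. I check the drawing before I go on. C7 carries a methyl group and a formyl group, and C2 is a methylene end. Two bonds form, C1-C7 and O4-C2. C1-N8 drops to a single bond. C7-C2 drops to a single bond. The new ring holds C1, C7, C2, O4 and N8. The older ring around N8 and C1 stays whole. Good. I have the atoms straight.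

Now I follow the forecaster's line, one step at a time. The forecaster reasoned that the formyl group would draw electrons out of the alkene and lower its empty orbital. It thought the nitrone would attack that alkene through its nucleophilic oxygen. It expected C2 to be engaged first, since that end should hold the largest coefficient of the empty orbital. The forecaster pictured O4-C2 as well advanced at the saddle point. It expected C1-C7 to remain long at the same point, trailing at the loaded carbon. The forecaster concluded that the transition state would be central overall, with one bond advanced and the other just begun. Then came the cost. The forecaster argued that two bonds forming at once should mean a considerable loss of entropy. It reasoned that the new centre at C7 should add to the price, and that both items should push the barrier up from the complex.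

That is the forecast. I write it down and move on to the calculation.

The path runs in one stage. The saddle point has a single imaginary frequency of 428i cm-1. That gives me one structure to inspect, so I go bond by bond.

Take the carbon-carbon bond. The optimised structure has C1-C7 measuring 2.33 Å at the transition state. The forecast of 2.40 Å for C1-C7 proved 0.07 Å too long, which counts as a hit. Then comes C1-C7 measuring 1.59 Å at the product end of the path.

Now O4-C2. The same structure has O4-C2 measuring 1.81 Å at the transition state. The forecast of 2.05 Å for O4-C2 proved 0.24 Å too long. Next along the path I find O4-C2 measuring 1.43 Å at the product end of the path.

Lengths alone leave me short, so I want bond orders too. The bond orders are of Wiberg's kind, in the IAO basis and the charges are IAO charges, at B3LYP-D3(BJ)/def2-SVP. The two new bonds show a C1-C7 bond order of 0.29 at the transition state and an O4-C2 bond order of 0.55. The rest of the ring comes next, and there I read a C1-N8 bond order of 1.38, a C7-C2 bond order of 1.31 and an O4-N8 bond order of 1.14.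

How far have the new bonds come? In the calculation, C1-C7 has made 31% of its change in bond order, and O4-C2 has made 56% of its change in bond order. On average the two forming bonds stand at 43% of their change in bond order. The same structure has a synchronicity of 0.71 at the transition state. The blind forecast that the transition state would be central holds: the transition state is central.

What about charge passing between the two molecules? Partner A has given up 0.14 e of charge at the transition state, and partner B has taken up 0.14 e of charge at the transition state.

I turn to energy now. What follows is free energy (harmonic, 1 atm) at ωB97M-V/def2-TZVP on geometries from B3LYP-D3(BJ)/def2-SVP in the gas phase, with each barrier counted from the complex of the two partners, wherever nothing else is named.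

Reaching the saddle shape costs each molecule something, so I price them one at a time. Partner A needs 15.0 kcal/mol of electronic energy to distort partner A into its transition-state shape at B3LYP-D3(BJ)/def2-SVP in the gas phase. Partner B needs 13.0 kcal/mol of electronic energy to distort partner B into its transition-state shape at B3LYP-D3(BJ)/def2-SVP in the gas phase. Once both are in shape, the calculation has an electronic interaction energy of -25.8 kcal/mol between the two distorted partners at the transition state at B3LYP-D3(BJ)/def2-SVP in the gas phase. The 15.0 kcal/mol of electronic energy to distort partner A, the 13.0 kcal/mol of electronic energy to distort partner B and the electronic interaction energy of -25.8 kcal/mol between them add up to the barrier of 2.2 kcal/mol in electronic energy above the separated molecules at B3LYP-D3(BJ)/def2-SVP in the gas phase.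

I still need the two ends of the path. Between them stands a reaction energy of -12.5 kcal/mol between the minima at the two ends of the path, in free energy (harmonic, 1 atm) at ωB97M-V/def2-TZVP//B3LYP-D3(BJ)/def2-SVP in the gas phase.

One number remains, the climb itself. The computed value is a 16.7 kcal/mol barrier above the complex of the two partners, in free energy (harmonic, 1 atm) at ωB97M-V/def2-TZVP//B3LYP-D3(BJ)/def2-SVP in the gas phase. The blind forecast of 26.0 kcal/mol for the barrier in free energy (harmonic, 1 atm) above the complex of the two partners at ωB97M-V/def2-TZVP//B3LYP-D3(BJ)/def2-SVP in the gas phase proved 9.3 kcal/mol too high.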